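`CCOC(=O)[C:7]1=[C:6](C(=O)OC)[CH2:1][O:5][C:2](=O)[CH2:3]1`

An ethyl ester group sits on C7 and a methyl ester group on C6, the two carbons of the ring double bond, in the reaction `CCOC(=O)[C:7]1=[C:6](C(=O)OC)[CH2:1][O:5][C:2](=O)[CH2:3]1>>CCOC(=O)[C:7]([C:6](C(=O)OC)=[CH2:1])=[CH2:3].O=[C:2]=[O:5]`.

As drawn, from left to right, this step is a retro-hetero-Diels-Alder loss of carbon dioxide from a 3,6-dihydro-2-pyranone to a diene.

What makes up the ring? Six atoms close it: C7, C6, the methylene carbon C1, the ring oxygen O5, the carbonyl carbon C2 and the methylene carbon C3. C2 also bears a carbonyl oxygen outside the ring, so O5 and C2 belong to a cyclic ester, a third ester group in the molecule.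

What stands next to the two ester-bearing carbons? C6 is bonded to C1, and C1 carries O5. C7 is bonded to C3, and C3 carries the carbonyl carbon C2. Each methylene carbon therefore links one carbon of the ring double bond to one end of the cyclic ester.

Which bonds are lost? Two ring single bonds break: C3-C2 and C1-O5. These two flank O5-C2, so O5, C2 and the carbonyl oxygen leave the ring as one unit. No bond forms between atoms that were apart in the reactant, and no hydrogen changes its carbon.

What is new in the products? The ring is gone. C3-C7 rises to a double bond and C6-C1 rises to a double bond, while C7-C6 drops to a single bond. C1 and C3 are now the methylene ends of an open diene, whose inner carbons C6 and C7 still bear their ester groups. O5-C2 rises to a double bond, and C2 now bears two doubly bonded oxygens in carbon dioxide.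

Both barriers count from the reactant at its lowest located minimum, at B3LYP-D3(BJ)/def2-SVP, with geometries and harmonic frequencies of that level, as an ideal gas at 298.15 K and 1 atm; in this class one molecule passes through the saddle point.

Added here are the changes in zero-point energy and thermal enthalpy and the entropy term, which is minus the temperature times the change in entropy.

The barrier goes from 40.6 kcal/mol in electronic energy to 38.4 kcal/mol in free energy: by -2.2 kcal/mol.

Over 491 counted reactions of the class: a median of -2.2 kcal/mol, -2.9 kcal/mol to -1.4 kcal/mol for four in five; here it lies inside that range.

Among these reactions a correction of -2.2 kcal/mol brought the electronic barrier to the one in free energy, within a margin of 0.8 kcal/mol, in at least four cases in five.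

Here: 38.4 kcal/mol with the median correction, 38.4 kcal/mol by the calculation: 0.0 kcal/mol apart, inside the margin.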